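`C[Si](C)(C)O[C:7]1=[CH:5][CH2:1]O[CH2:9]1>>C[Si](C)(C)O[c:7]1[cH:5][cH:1]o[cH:9]1.[H][H]` and `Clc1ccccc1[C:7]1=[CH:5][CH2:1]O[CH2:9]1>>Clc1ccccc1-[c:7]1[cH:5][cH:1]o[cH:9]1.[H][H]`: the trimethylsiloxy member and the 2-chlorophenyl member, in that order. Taken from left to right as drawn, the one reaction is a loss of dihydrogen from a five-membered ring (a 1,4-elimination across the ring) and so is the other.

The single change between the two members is the group on C7: the trimethylsiloxy member bears a trimethylsiloxy group there, attached through its oxygen atom, and the 2-chlorophenyl member bears a 2-chlorophenyl group, attached through a ring carbon. On the left-hand side of each reaction stands one molecule, a five-membered ring containing one oxygen atom. In that ring, C5 and C7 share a double bond, C1 bears H1 and C9 bears H9. On the right-hand side stand two molecules: a furan ring carrying the group of its member, and dihydrogen. The bond H1-H9 is new on the right-hand side, and the bonds H1-C1 and C9-H9 are gone. Within the ring, C1-C5 and C7-C9 are double bonds on the right-hand side, and C5-C7 drops to a single bond. On both sides the changed group sits on C7, itself an atom whose ring bonds change. C9, which gives up H9, is next to C7, and C1, which gives up H1, lies further off.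

Gas phase and electronic energy are common to the four reaction energies; both reaction energies are defined alike: the difference between the separate, relaxed molecules of the two sides, with the left-hand side subtracted; lower means more negative or less positive, and a lower member is named only where the two differ by more than 1.0 kcal/mol; reactants and products keep the structures optimised at B3LYP-D3(BJ)/def2-SVP, at whichever level their energy is computed. The reaction energies at B3LYP-D3(BJ)/def2-SVP are 17.3 kcal/mol (the trimethylsiloxy member) and 12.8 kcal/mol (the 2-chlorophenyl member): a difference of 4.5 kcal/mol, and the 2-chlorophenyl member lies lower. At ωB97M-V/def2-TZVP the reaction energy of the trimethylsiloxy member is 19.0 kcal/mol and that of the 2-chlorophenyl member 13.8 kcal/mol; the difference comes to 5.2 kcal/mol, and the lower value belongs to the 2-chlorophenyl member. The difference, the 2-chlorophenyl member's reaction energy less the trimethylsiloxy member's, is itself a reaction energy: that of a formal exchange, the 2-chlorophenyl member's reaction run forwards and the trimethylsiloxy member's run backwards. As the level changes, the trimethylsiloxy member's reaction energy shifts by +1.7 kcal/mol, the 2-chlorophenyl member's by +1.0 kcal/mol; with its sign, the difference is -4.5 kcal/mol before and -5.2 kcal/mol after the change, 0.7 kcal/mol apart. Within the class (213 counted pairs from 178 reactions), 0.1 kcal/mol is the median size of a difference's change, 1.5 kcal/mol that of a reaction energy's shift; in eight pairs out of ten the change is 0.3 kcal/mol or less; of 88 pairs with a lower member at B3LYP-D3(BJ)/def2-SVP, that member is still the lower at ωB97M-V/def2-TZVP in 83, the other one in none, and the call is too close in 5; this pair was itself counted. For a pair of the class that was not counted, carry the difference at B3LYP-D3(BJ)/def2-SVP over unchanged; eight times out of ten the difference at ωB97M-V/def2-TZVP lies within 0.3 kcal/mol of that; the ranking is kept in 83 of 88 ranked pairs; single reaction energies are shifted at least twice as much, 1.5 kcal/mol against 0.1 kcal/mol in the median; what is measured is the change of level, not the error of either level. The rule, applied to this pair, misses by 0.7 kcal/mol, outside the 0.3 kcal/mol allowed; at B3LYP-D3(BJ)/def2-SVP as at ωB97M-V/def2-TZVP, the lower reaction energy belongs to the 2-chlorophenyl member.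

How often such an estimate holds was counted on some computed cases of the class; for further cases it may hold less often.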